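Let us put the step on the board: `CC[C:3](=[O:1])[C@@:8](OC)([O-:9])[CH2:4]C#N>>CC[C@@:3]([O-:1])([C:8](OC)=[O:9])[CH2:4]C#N`. C8 carries four groups: the methoxy group, the negatively charged oxygen O9, the methylene carbon C4 with its cyano group, and the carbonyl carbon C3. C3 carries an ethyl group and the carbonyl oxygen O1. C4 is the atom that travels, from C8 to C3.

As drawn, from left to right, this step is a 1,2-shift of a carbon group in the alkoxide adduct of an aliphatic 1,2-diketone, the migration step of the benzilic ester rearrangement.

What has to change? The C4-C3 bond forms and the C8-C4 bond breaks. In the drawing, O9-C8 rises to a double bond and C3-O1 drops to a single bond. The drawn product has the negative charge on O1 and an ester group at C8.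

For the questions ahead, by bond order is meant the Wiberg bond order in the IAO basis, by charge the IAO charge, at B3LYP-D3(BJ)/ma-def2-SVP (with p functions on hydrogen). How wide is the gap that C4 spans at the saddle point? Which of the two bonds has come further there? Does C4 take up charge on its way across? How high is the climb, and where does the step end?

We start from a C8-C4 distance of 1.59 Å at the reactant end of the path. The optimised saddle point has 2.56 Å for C4-C3 and 2.07 Å for C8-C4 at the transition state. At the other end stands a C4-C3 distance of 1.61 Å at the product end of the path.

Now the bond orders at the saddle point, where we find a C8-C4 bond order of 0.42 at the transition state and a C4-C3 bond order of 0.08. C8-C4 has made 53% of its change in bond order, and C4-C3 has made 8% of its change in bond order. As for the sequence, along the path C4-C3 lags behind C8-C4. The two carbon-oxygen bonds show an O9-C8 bond order of 1.46 at the transition state and a C3-O1 bond order of 1.75.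

What of the migrating carbon? The calculation has -0.34 e on C4 at the reactant end of the path and then -0.48 e on C4 at the transition state. The carbon it moves to has 0.37 e on C3 at the reactant end of the path and then 0.36 e on C3 at the transition state.

Where does the saddle point lie between the two ends? On average the two forming and breaking bonds stand at 31% of their change in bond order, and the transition state is early. We also read a synchronicity of 0.27 at the transition state, and the path runs in one stage.

Now the energy. Unless the sentence names something else, read every energy as electronic energy at ωB97M-V/def2-TZVP on geometries from B3LYP-D3(BJ)/ma-def2-SVP (with p functions on hydrogen) in a conductor-like polarizable continuum model of water and every barrier as measured from the minimum at the reactant end of the path; the geometries were optimised in that medium too. For the climb the calculation gives a barrier of 11.3 kcal/mol at ωB97M-V/def2-TZVP//B3LYP-D3(BJ)/ma-def2-SVP (with p functions on hydrogen) in a conductor-like polarizable continuum model of water, in electronic energy, above the minimum at the reactant end of the path. The step ends with a reaction energy of -8.1 kcal/mol at ωB97M-V/def2-TZVP//B3LYP-D3(BJ)/ma-def2-SVP (with p functions on hydrogen) in a conductor-like polarizable continuum model of water, in electronic energy, between the minima at the two ends of the path.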